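Which bond is furthest along when this anion reaches its transition state? Here is the step as drawn, so that you can read it atom by atom: `C1CC1[CH2:2][C:8](=[O:4])[N-:6][Cl:7]>>C1CC1[CH2:2][N:6]=[C:8]=[O:4].[Cl-:7]`. As drawn, from left to right, this step is a Hofmann rearrangement of an N-haloamide anion to an isocyanate and a halide ion.

Start on the left. You have a three-membered ring, and from it the methylene carbon C2 leads to the carbonyl carbon C8. C8 carries O4 and the anionic nitrogen N6, and N6 carries Cl7. Now look to the right: C2 sits on N6, and the chloride stands alone. So C2-N6 forms, while C2-C8 and N6-Cl7 break. C8-N6 rises to a double bond.

Does all of this happen in a single passage, or is there a stop on the way? Along the path the bonds change in one stage.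

What, then, does the transition state look like? The optimised structure has 2.11 Å for C2-N6 and 1.72 Å for C2-C8 and 2.46 Å for N6-Cl7 at the transition state. For comparison, take C2-C8 measuring 1.54 Å at the reactant end of the path and N6-Cl7 measuring 1.82 Å.

How far has each bond come? The charges are IAO charges and the bond orders are of Wiberg's kind, in the IAO basis. N6-Cl7 stands at 67% of its change in bond order at the transition state. Next, C2-N6 stands at 25% of its change in bond order, and C2-C8 stands at 37% of its change in bond order. Along the path C2-N6 lags behind N6-Cl7. At the transition state, C2-C8 is less advanced than N6-Cl7.

And where does the departing negative charge sit? Cl7 starts with a charge of -0.16 e on Cl7 at the reactant end of the path and arrives at a charge of -0.74 e on Cl7 at the transition state. Nitrogen, for its part, has a charge of -0.54 e on N6 at the reactant end of the path and then a charge of -0.34 e on N6 at the transition state.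

Where between reactant and product are you standing at this point? The three forming and breaking bonds have made 43% of their change in bond order on average, and this is a central transition state.

How high is the climb to get there? Before you answer, fix the terms: unless something else is named, an energy here is an electronic energy at B3LYP-D3(BJ)/ma-def2-SVP (with p functions on hydrogen) in a conductor-like polarizable continuum model of water, and a barrier is counted from the reactant at its lowest located minimum; the geometries were optimised in that medium too. The calculation gives a barrier of 13.2 kcal/mol in electronic energy above the reactant at its lowest located minimum at B3LYP-D3(BJ)/ma-def2-SVP (with p functions on hydrogen) in a conductor-like polarizable continuum model of water. And where do you end up? The step closes, in the calculation, with a reaction energy of -44.4 kcal/mol in electronic energy between the separate, relaxed molecules of the two sides at B3LYP-D3(BJ)/ma-def2-SVP (with p functions on hydrogen) in a conductor-like polarizable continuum model of water. With the geometries unchanged, a better level, ωB97M-V/def2-TZVP, gives this step a barrier of 20.3 kcal/mol. On the same geometries ωB97M-V/def2-TZVP puts this step's reaction energy about 7 kcal/mol higher than B3LYP-D3(BJ)/ma-def2-SVP does, which would make it about -37 kcal/mol.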